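How high is the barrier of the step `O=C1CC/[N+:4](=[CH:3]/c2ccc(Br)cc2)[N-:5]1.C[CH:7]=[O:8]>>C[C@@H:7]1[C@@H:3](c2ccc(Br)cc2)[N:4]2CCC(=O)[N:5]2[O:8]1`, and what does that figure depend on?

C3-C7 and N5-O8 are the two bonds that have to form. C3-N4 drops to a single bond, and C7-O8 drops to a single bond. The dipole's three atoms are C3, N4 and N5, and the carbonyl group of the partner supplies C7 and O8. N4 carries the formal positive charge, N5 carries the formal negative charge, and C3 bears the bromophenyl group. N4 and N5 also belong to a ring of their own, closed by a carbonyl group and two methylene groups. As drawn, from left to right, this step is a 1,3-dipolar cycloaddition of an azomethine imine to a carbonyl group. This way round is one of two ways in which these two partners could add; calculation alone does not settle which way such partners take in an experiment. The transition state on this path is endo: the methyl group on C7 points to the side of N4, the dipole's middle atom.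

Three things are open. How high does the saddle point stand above the starting materials? From which starting point is that height taken, and what happens to it when another one is chosen? How far does the figure move when the energy is evaluated on the same geometries at other levels?

For the numbers that answer these questions, the level is ωB97M-V/def2-TZVP//B3LYP-D3(BJ)/def2-SVP in the gas phase, the energies are given in electronic energy and a barrier is counted from the separated molecules, unless something else is named. The endo saddle point carries a 26.9 kcal/mol barrier at ωB97M-V/def2-TZVP//B3LYP-D3(BJ)/def2-SVP in the gas phase, in electronic energy, above the separated molecules.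

The separated molecules are one possible start. The two partners can also lie together as a complex, the minimum at the reactant end of the path. The same saddle point then carries a 36.8 kcal/mol barrier at ωB97M-V/def2-TZVP//B3LYP-D3(BJ)/def2-SVP in the gas phase, in electronic energy, above the complex of the two partners. Both figures belong to one structure, and the reference alone differs. Counted from the complex of the two partners the barrier in electronic energy at B3LYP-D3(BJ)/def2-SVP in the gas phase is 11.5 kcal/mol higher than counted from the separated molecules. The depth of the complex is no sharp number here: in a double-zeta basis close partners borrow each other's basis functions, and that lowers both the complex and the transition state by a few kcal/mol against the separated molecules.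

The level of theory is the other variable here. Side by side, with the saddle point and the minima on both sides kept as optimised at B3LYP-D3(BJ)/def2-SVP, the barrier in electronic energy above the separated molecules in the gas phase comes to 27.0 kcal/mol at B3LYP-D3(BJ)/def2-SVP, 25.6 kcal/mol at M06-2X/6-31G(d), 24.0 kcal/mol at PBE0-D3(BJ)/def2-SVP, 27.8 kcal/mol at PBE0-D3(BJ)/def2-TZVP and 26.9 kcal/mol at ωB97M-V/def2-TZVP. From B3LYP-D3(BJ)/def2-SVP to M06-2X/6-31G(d)//B3LYP-D3(BJ)/def2-SVP the barrier, counted from the separated molecules, falls by 1.4 kcal/mol; both barriers are in electronic energy in the gas phase. Next, from B3LYP-D3(BJ)/def2-SVP to PBE0-D3(BJ)/def2-SVP//B3LYP-D3(BJ)/def2-SVP the barrier, counted from the separated molecules, falls by 3.0 kcal/mol; both barriers are in electronic energy in the gas phase. In the remaining comparison, from B3LYP-D3(BJ)/def2-SVP to PBE0-D3(BJ)/def2-TZVP//B3LYP-D3(BJ)/def2-SVP the barrier, counted from the separated molecules, moves by 0.8 kcal/mol: the two values count as about the same; both barriers are in electronic energy in the gas phase.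

Where does the path end once the new ring has closed? The step has a 22.6 kcal/mol reaction energy at ωB97M-V/def2-TZVP//B3LYP-D3(BJ)/def2-SVP in the gas phase, in electronic energy, between the minima at the two ends of the path. The path shows a 31.1 kcal/mol reaction energy at B3LYP-D3(BJ)/def2-SVP in the gas phase, in electronic energy, between the minima at the two ends of the path.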